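Read from the left, `CCC[C@H:9]([CH:4]=[CH2:5])[N+:1](C)(C)[O-:6]>>CCC/[CH:9]=[CH:4]\[CH2:5][O:6][N:1](C)C` sets two methyl groups and the negatively charged oxygen O6 on the positively charged nitrogen N1, and N1 is bonded to C9, a stereocentre that also bears a hydrogen, a propyl chain and a vinyl group, whose inner carbon is C4 and whose methylene end is C5. As drawn, from left to right, this step is a [2,3]-Meisenheimer rearrangement of an allylic amine oxide. The reactant, `[CH2:5]=[CH:4][C@@H:9](CCC)[N+:1](C)(C)[O-:6]`, is an amine oxide with its two formal charges on adjacent atoms. The product, `CCC/[CH:9]=[CH:4]\[CH2:5][O:6][N:1](C)C`, is an open-chain alkoxyamine with no formal charge. C5-O6 forms, joining the oxygen to the methylene end of the vinyl group, and C9-N1 breaks, parting the nitrogen from the stereocentre. C4-C9 rises to a double bond and C5-C4 drops to a single bond. C9 is no longer a stereocentre: it is an alkene carbon, and the new double bond is drawn cis, with the propyl chain on C9 and the carbon C5 on C4 lying on one side of it.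

The geometries come from B3LYP-D3(BJ)/def2-SVP and stay the same at both levels; the comparison is of electronic energies in the gas phase; each reaction energy is taken between the reactant and the product, each at its lowest located minimum. From B3LYP-D3(BJ)/def2-SVP to B3LYP-D3(BJ)/def2-TZVP this step's reaction energy goes from -16.0 kcal/mol to -12.0 kcal/mol; that is a shift of +4.0 kcal/mol. Among the 91 steps counted for this class, the median shift is +3.5 kcal/mol and eight of ten fall between +2.6 kcal/mol and +4.5 kcal/mol; this step, one of those counted, lies inside that span. For a further step in this class, add 3.5 kcal/mol to its reaction energy at B3LYP-D3(BJ)/def2-SVP to estimate the one at B3LYP-D3(BJ)/def2-TZVP, usually to within 1.0 kcal/mol, that span's farthest reach from its median; that margin is on the change of level alone. This step by the rule: -16.0 kcal/mol plus 3.5 kcal/mol comes to -12.5 kcal/mol; the value computed at B3LYP-D3(BJ)/def2-TZVP is -12.0 kcal/mol, 0.5 kcal/mol away, inside the margin; taken over unchanged, the value at B3LYP-D3(BJ)/def2-SVP would lie 4.0 kcal/mol from the one at B3LYP-D3(BJ)/def2-TZVP.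

How often such an estimate holds was counted on some computed cases of the class; for further cases it may hold less often.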